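`C[C:7](C[CH:5]([NH2:6])[CH:1](C)C)=[O:4]`

Let us walk through this one slowly, and you start where you always start, with the bonds. Two bonds have to be made: C1-C7 forms and O4-H6 forms. Two bonds have to go: C5-C1 breaks and N6-H6 breaks. Alongside these, C5-N6 rises to a double bond and C7-O4 drops to a single bond.

Now look at the molecule itself, `C[C:7](C[CH:5]([NH2:6])[CH:1](C)C)=[O:4]`. What do you see? C7 is the carbonyl carbon and carries O4. C5 carries the amino group with N6 and H6, and it also carries C1, the central carbon of an isopropyl group. A methylene group links C5 to C7. In the product, `[H]/[N:6]=[CH:5]/C[C:7](C)([OH:4])[CH:1](C)C`, the isopropyl group stands on C7, O4 holds the former H6 as a hydroxyl group, and C5 and N6 are left as an imine.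

How do the reacting atoms arrange themselves at the saddle point? They form a ring of six atoms: C1, C7, O4, H6, N6 and C5.

The geometries, that of the saddle point and those of the minima on both sides, were optimised at B3LYP-D3(BJ)/def2-SVP in the gas phase. Every other level you will meet today is a single point on those geometries. So here are the open questions. How high is the barrier at the level of the geometries? What do the other two levels give for it? And where does the product end of the path lie?

You need a convention for the energies, and it is this: barriers are counted from the minimum at the reactant end of the path; unless something else is named they are given in electronic energy, in the gas phase, at B3LYP-D3(BJ)/def2-SVP.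

With that settled, take the three levels side by side: on the geometries optimised at B3LYP-D3(BJ)/def2-SVP, the saddle point's and those of the minima on both sides, the barrier in electronic energy above the minimum at the reactant end of the path in the gas phase comes to 66.3 kcal/mol at B3LYP-D3(BJ)/def2-SVP, 69.2 kcal/mol at B3LYP/def2-SVP and 74.1 kcal/mol at M06-2X/def2-TZVP.

What does the dispersion term do here? Setting the two levels with the same basis set against each other, at B3LYP-D3(BJ)/def2-SVP, in electronic energy, the D3(BJ) dispersion term lowers the barrier, counted from the minimum at the reactant end of the path, by 2.9 kcal/mol.

Then comes the third level, and going from B3LYP-D3(BJ)/def2-SVP to M06-2X/def2-TZVP//B3LYP-D3(BJ)/def2-SVP, in electronic energy in the gas phase, raises the barrier, counted from the minimum at the reactant end of the path, by 7.8 kcal/mol.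

That leaves the product end of the path. At the level of the geometries the computation yields a reaction energy of 10.5 kcal/mol in electronic energy between the minima at the two ends of the path at B3LYP-D3(BJ)/def2-SVP in the gas phase. Leaving the dispersion term out, you find a reaction energy of 12.0 kcal/mol in electronic energy between the minima at the two ends of the path at B3LYP/def2-SVP//B3LYP-D3(BJ)/def2-SVP in the gas phase. For the third level the single points deliver a reaction energy of 9.8 kcal/mol in electronic energy between the minima at the two ends of the path at M06-2X/def2-TZVP//B3LYP-D3(BJ)/def2-SVP in the gas phase.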